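`c1cc(C(=O)[NH:11][C@H:10]2[C@H:1]([OH:9])[C@H:5]([O:4][C@@H:8]([CH2:7]O[C@H]3O[C@H]([C@H](O)[C@@H](O)[C@H]3O)O)[C@@H:3]2[OH:6])[S:2]C)cc2c1cccc2`

Around this ring sit a methylthio group on C5, a hydroxyl on C1, a naphthalene amide on C10 through N11, a hydroxyl on C3, and on C8 the methylene C7, which carries a further sugar-like ring through an oxygen. Here is the molecule: `c1cc(C(=O)[NH:11][C@H:10]2[C@H:1]([OH:9])[C@H:5]([O:4][C@@H:8]([CH2:7]O[C@H]3O[C@H]([C@H](O)[C@@H](O)[C@H]3O)O)[C@@H:3]2[OH:6])[S:2]C)cc2c1cccc2`. The moving part is the ring C5-C1-C10-C3-C8-O4, with O4 bonded back to C5. What happens here is a tetrahydropyran ring moving out of its chair. S2 on C5 is equatorial, O9 on C1 is equatorial, N11 on C10 is equatorial, O6 on C3 is equatorial and C7 on C8 is equatorial in the starting chair. The neural network potential OrbMol v2 gave both geometries and energies.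

The forecaster saw a chair with every group comfortably placed and reckoned that leaving it meant passing a half-chair-like region, where torsions around C1-C10 and C10-C3 eclipsed and neighbours brushed past one another. The ring oxygen O4, with fewer eclipsing partners and shorter bonds, seemed to soften that cost a little, while the substituents, above all the amide on C10 flanked by O9 and O6, seemed to add it back. The forecaster also pictured the chair holding hydrogen bonds among the hydroxyls and the amide, contacts that stretched near the barrier, and settled on a barrier a little above that of the parent ring. At the twist-boat, the forecaster saw the sulfur group on C5 or the large side chain at C7 pushed into pseudo-axial or flagpole-like places. Gains seemed to offset that penalty: sulfur beside O4 won electronic stabilisation as it moved toward an axial-like place, and the flexible hydroxyls rebuilt hydrogen bonds, perhaps with the sugar oxygens of the side chain. The forecaster therefore put the end point near the usual twist-boat gap above the chair, with lost and regained contacts roughly cancelling.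

Now the calculation. The two minima are a chair and a twist-boat. The total pucker of the ring goes from 0.58 Å in the chair to 0.57 Å in the transition state and to 0.71 Å in the twist-boat. C1-O9 turns as well on the way. The scale is gas-phase electronic energy, from the first minimum. The ring passes from its starting shape to its final shape over a barrier of 5.6 kcal/mol. The path started from one initial conformer. The step ends 1.4 kcal/mol above its start. The twist-boat holds the ring behind a return barrier of 4.2 kcal/mol.

Now the forecast can be scored. The guess for the barrier, 10.8 kcal/mol, ended up 5.2 kcal/mol too high. The guess for the end minus the start, 6.0 kcal/mol, lay 4.6 kcal/mol too high. The potential was built to copy ωB97M-V/def2-TZVPD. Throughout this step, the naphthalene amide and the sugar-like ring ride along on their ring carbons. The step ends before the inverted chair, which was not computed.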